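Two molecules meet on all four paths: the diene `Br[C:5]([CH:7]=[CH2:8])=[CH2:9]` and the dienophile `COC[C:3](C)=[S:4]`. The diene has its bromine on C5, an inner carbon; C9 is the methylene end attached to C5, and C8 is the methylene end attached to C7, the other inner carbon. The dienophile has a carbon-sulfur double bond, C3-S4, and C3 carries a methyl group and a methoxymethyl group. Each path joins the two ends of the diene to the two atoms of C3-S4: two bonds form, and a six-membered ring containing sulfur closes. The fork branches twice. One branching is the pairing of the ends. In one pairing C8-C3 and C9-S4 form, as in `Br[C:5]([CH:7]=[CH2:8])=[CH2:9].COC[C:3](C)=[S:4]>>COC[C@@:3]1(C)[CH2:8][CH:7]=[C:5](Br)[CH2:9][S:4]1`, and sulfur comes to stand on C9, near the inner substituent. In the other pairing C9-C3 and C8-S4 form, as in `Br[C:5]([CH:7]=[CH2:8])=[CH2:9].COC[C:3](C)=[S:4]>>COC[C@@:3]1(C)[CH2:9][C:5](Br)=[CH:7][CH2:8][S:4]1`, and sulfur comes to stand on C8, opposite that substituent. The rest of the skeleton changes alike in both: C3-S4 drops to a single bond, C8-C7 and C5-C9 drop to single bonds, and C7-C5 rises to a double bond. The other branching is the shape of the transition state, where the reacting atoms form a ring of six atoms: endo or exo, with methoxymethyl as the reference group. Four named paths result: the endo sulfur near inner substituent path to `COC[C@@:3]1(C)[CH2:8][CH:7]=[C:5](Br)[CH2:9][S:4]1`, the endo sulfur opposite inner substituent path to `COC[C@@:3]1(C)[CH2:9][C:5](Br)=[CH:7][CH2:8][S:4]1`, the exo sulfur near inner substituent path to `COC[C@:3]1(C)[CH2:8][CH:7]=[C:5](Br)[CH2:9][S:4]1` and the exo sulfur opposite inner substituent path to `COC[C@:3]1(C)[CH2:9][C:5](Br)=[CH:7][CH2:8][S:4]1`. The two products of one pairing are drawn as mirror images, but the configuration shown at C3 is arbitrary: each path, endo or exo, gives both enantiomers.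

Three questions stand open. How far have the new bonds come at each transition state? How high does each barrier stand? Which features of the transition states can be set side by side?

The first question concerns bond orders, and the bond orders are of Wiberg's kind, in the IAO basis and the charges are IAO charges, at B3LYP-D3(BJ)/def2-SVP. Take the pairing with sulfur on C9. C8-C3 has covered 32% of the way to its product bond order at the transition state of the endo sulfur near inner substituent path, and C9-S4 has covered 32% of the way to its product bond order. On the exo side of this pairing, C8-C3 has covered 33% of the way to its product bond order at the transition state of the exo sulfur near inner substituent path, and C9-S4 has covered 32% of the way to its product bond order. In the other pairing, with sulfur on C8, the new bonds are C9-C3 and C8-S4. C9-C3 has covered 33% of the way to its product bond order at the transition state of the endo sulfur opposite inner substituent path, and C8-S4 has covered 30% of the way to its product bond order. On the exo side of this pairing, C9-C3 has covered 34% of the way to its product bond order at the transition state of the exo sulfur opposite inner substituent path, and C8-S4 has covered 30% of the way to its product bond order.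

Now the heights. Throughout, unless something else is named, an energy here is an electronic energy at ωB97M-V/def2-TZVP on geometries from B3LYP-D3(BJ)/def2-SVP in the gas phase and a barrier is counted from the separated molecules. In rising order of the barrier in electronic energy above the separated molecules at ωB97M-V/def2-TZVP//B3LYP-D3(BJ)/def2-SVP in the gas phase: the endo sulfur opposite inner substituent path, 9.9 kcal/mol; the endo sulfur near inner substituent path, 11.4 kcal/mol, and the exo sulfur opposite inner substituent path, 11.4 kcal/mol, and the exo sulfur near inner substituent path, 12.4 kcal/mol, about the same. The series shows a range of 2.5 kcal/mol between the lowest and the highest value of the barrier in electronic energy above the separated molecules at ωB97M-V/def2-TZVP//B3LYP-D3(BJ)/def2-SVP in the gas phase in the series. The endo sulfur opposite inner substituent path is favoured over the endo sulfur near inner substituent path, of the paths computed. In numbers, the barrier in electronic energy above the separated molecules at ωB97M-V/def2-TZVP//B3LYP-D3(BJ)/def2-SVP in the gas phase of the endo sulfur near inner substituent path lies 1.5 kcal/mol above that of the endo sulfur opposite inner substituent path. Within the pairing that forms C9-C3, the barrier in electronic energy above the separated molecules at ωB97M-V/def2-TZVP//B3LYP-D3(BJ)/def2-SVP in the gas phase of the endo sulfur opposite inner substituent path lies 1.5 kcal/mol below that of the exo sulfur opposite inner substituent path. Across pairing and shape at once, the barrier in electronic energy above the separated molecules at ωB97M-V/def2-TZVP//B3LYP-D3(BJ)/def2-SVP in the gas phase of the endo sulfur opposite inner substituent path lies 2.5 kcal/mol below that of the exo sulfur near inner substituent path.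

The transition states themselves come next. C8-C3 and C9-S4 are about equally far along at the transition state of the endo sulfur near inner substituent path, and at the transition state of the exo sulfur near inner substituent path, C8-C3 and C9-S4 are about equally far along. The transition state is early in all four paths. For sulfur, the endo paths show -0.10 e on S4 at the transition state of the endo sulfur near inner substituent path and -0.11 e on S4 at the transition state of the endo sulfur opposite inner substituent path. The exo paths show -0.10 e on S4 at the transition state of the exo sulfur near inner substituent path and -0.12 e on S4 at the transition state of the exo sulfur opposite inner substituent path. The diene end bonding to C3 shows -0.25 e on C8 at the transition state of the endo sulfur near inner substituent path and -0.27 e on C9 at the transition state of the endo sulfur opposite inner substituent path. The diene end bonding to sulfur shows -0.25 e on C9 at the transition state of the endo sulfur near inner substituent path and -0.23 e on C8 at the transition state of the endo sulfur opposite inner substituent path.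

Beyond the transition states lie the products. In rising order of the reaction energy in electronic energy between the separate, relaxed molecules of the two sides at ωB97M-V/def2-TZVP//B3LYP-D3(BJ)/def2-SVP in the gas phase: the endo sulfur near inner substituent path, -43.8 kcal/mol, and the endo sulfur opposite inner substituent path, -43.8 kcal/mol, and the exo sulfur near inner substituent path, -43.8 kcal/mol, and the exo sulfur opposite inner substituent path, -43.8 kcal/mol, about the same. A second set of barriers comes from the geometry calculations. The endo pair shows a barrier on the endo sulfur opposite inner substituent path of 2.6 kcal/mol in electronic energy above the separated molecules at B3LYP-D3(BJ)/def2-SVP in the gas phase and a barrier on the endo sulfur near inner substituent path of 4.6 kcal/mol in electronic energy above the separated molecules at B3LYP-D3(BJ)/def2-SVP in the gas phase. The exo pair shows a barrier on the exo sulfur opposite inner substituent path of 4.1 kcal/mol in electronic energy above the separated molecules at B3LYP-D3(BJ)/def2-SVP in the gas phase and a barrier on the exo sulfur near inner substituent path of 5.4 kcal/mol in electronic energy above the separated molecules at B3LYP-D3(BJ)/def2-SVP in the gas phase.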